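Student: How does this open chain turn into a six-membered ring, and how high is the climb on the way?

Tutor: Start with the bonds: in `CC(=O)O/[C:7]([CH:4]=[CH2:2])=[CH:9]/[CH:1]=[C:5]=O>>CC(=O)O[C:7]1=[CH:4][CH2:2][C:5](=O)[CH:1]=[CH:9]1` one bond has to be made, C5-C2, and none has to be broken outright. C5 is the central carbon of the ketene unit, doubly bonded to C1 and to its oxygen. C2 is the terminal carbon of the vinyl group, whose other carbon, C4, stands on C7. C7 also carries the ester group, and it is doubly bonded to C9. Read along the chain from C2 through C4, C7, C9 and C1 to C5, and you see that the new bond joins its two ends. The ring in the drawn product has six carbon atoms.

Everything else is a shift of double bonds along that chain. C1-C9 rises to a double bond, and so does C7-C4. C5-C1 drops to a single bond, as do C9-C7 and C4-C2. C5 keeps its oxygen, drawn in the product as the carbonyl of a ring ketone, and the ester group stays on C7 in both drawings.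

As drawn, from left to right, this step is a six-electron ring closure of a dienylketene to a cyclohexa-2,4-dienone.

The drawing leaves several things open. How high is the barrier? Where on the path does the transition state lie? Does the path run in one go, or does it pause at an intermediate? And how far has C5-C2 come at each place where we stop?

For the energies, barriers are counted from the minimum at the reactant end of the path; unless something else is named they are given in electronic energy, in the gas phase, at B3LYP-D3(BJ)/def2-SVP. For the bonds, by bond order is meant the Wiberg bond order in the IAO basis, by charge the IAO charge.

Now walk along the path from the reactant end. The thing to watch is the gap between C5 and C2, the two carbons of the new bond. 25% into the stretch of the path in which the bonds change, the electronic energy at B3LYP-D3(BJ)/def2-SVP in the gas phase stands at 6.9 kcal/mol above the minimum at the reactant end of the path; C5-C2 is 2.35 Å long (bond order 0.16).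

Which place on the path is the top of the climb? The transition state lies at 39% of the stretch of the path in which the bonds change. Look there at the same pair of carbons: 39% into the stretch of the path in which the bonds change, the electronic energy at B3LYP-D3(BJ)/def2-SVP in the gas phase stands at 7.9 kcal/mol above the minimum at the reactant end of the path; C5-C2 is 2.21 Å long (bond order 0.28).

How high is that top? The path has a barrier of 7.9 kcal/mol in electronic energy above the minimum at the reactant end of the path at B3LYP-D3(BJ)/def2-SVP in the gas phase, and beside it stands a barrier of 12.0 kcal/mol in electronic energy above the minimum at the reactant end of the path at ωB97M-V/def2-TZVP//B3LYP-D3(BJ)/def2-SVP in the gas phase.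

How far have the bond changes come at that top? Judged by how far the bond changes have come, the transition state is early.

Does an intermediate interrupt the way? The path runs in one stage.

Now take the new bond alone: where does it pass the midpoint of its change? C5-C2 reaches half of its change at 54% of the stretch of the path in which the bonds change.

Beyond the top, look once more at C5 and C2, and at the energy beside them. 94% into the stretch of the path in which the bonds change, the electronic energy at B3LYP-D3(BJ)/def2-SVP in the gas phase stands at 19.5 kcal/mol below the minimum at the reactant end of the path; C5-C2 is 1.67 Å long (bond order 0.89). At 94% of that stretch the path is not yet at its end: the energy there lies 10.5 kcal/mol above the minimum at the product end of the path. For the whole step the calculation gives a -30.0 kcal/mol reaction energy in electronic energy between the minima at the two ends of the path at B3LYP-D3(BJ)/def2-SVP in the gas phase.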